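`C[C:9](O[CH2:8]N)=[C:4](C)[CH3:3]`

I begin with the ring in which the bonds change. Six atoms make it up: H8, C8, C9, C4, C3 and H3. I read them off `C[C:9](O[CH2:8]N)=[C:4](C)[CH3:3]>>C[C:9]1([C:4](C)=[CH2:3])O[CH:8]1N.[H][H]`.

I take stock of the reactant, `C[C:4]([CH3:3])=[C:9](C)O[CH2:8]N`. C8 is a methylene carbon. It carries an amino group, the ether oxygen and H8. The same oxygen sits on C9. C9 also carries a methyl group and is doubly bonded to C4. C4 carries two methyl groups, and one of them is C3 with H3.

Now the products, `[CH2:3]=[C:4](C)[C:9]1(C)O[CH:8]1N` and `[H][H]`. Four bonds are made or lost. C8-H8 breaks. C3-H3 breaks. H8-H3 forms, and that is the hydrogen molecule. C8-C9 forms. C8 and C9 share the oxygen, so a three-membered ring closes. Inside the carbon chain the double bond is redrawn. C9-C4 drops to a single bond. C3-C4 rises to a double bond.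

What is open? How long are the four bonds at the saddle point? Are the two bonds to hydrogen stretched alike? How far has the ring closure come beside the other changes?

Lengths come next. The calculation gives H8-H3 at 0.94 Å at the transition state and C8-C9 at 2.04 Å. On the two breaking bonds: C8-H8 at the transition state, 1.66 Å, and C3-H3, 1.67 Å, are about the same.

I need a measure of progress, and I fix its meaning: by bond order is meant the Wiberg bond order in the IAO basis, by charge the IAO charge, at B3LYP-D3(BJ)/def2-SVP on the data set's geometries. For the two breaking bonds the calculation finds that C3-H3 and C8-H8 are about equally far along at the transition state. In figures, C8-H8 stands at 61% of its change in bond order at the transition state, and C3-H3 stands at 65% of its change in bond order. For the hydrogen molecule, H8-H3 stands at 55% of its change in bond order. Now the ring closure: C8-C9 stands at 28% of its change in bond order. Set beside the hydrogen pair, at the transition state, C8-C9 is less advanced than H8-H3. The carbon chain between them shows C9-C4 with a bond order of 1.48 at the transition state and C3-C4 with a bond order of 1.37.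

Which side does the saddle point look like? The calculation finds that on average the four forming and breaking bonds stand at 52% of their change in bond order, and this is a central transition state.

Is either hydrogen charged as the pair leaves? The calculation gives a charge of -0.05 e on H8 at the transition state and a charge of -0.01 e on H3.

Now the energies, and I state the convention: unless something else is named, an energy here is an electronic energy at B3LYP-D3/TZVP in the gas phase, and a barrier is counted from the reactant as the data set optimised it on its own. The RGD1 data set reports no path followed from this saddle point at a DFT level; it assigned the saddle point to this reaction with a trained classifier; the energies, at B3LYP-D3/TZVP, are the set's own, and the bond orders and charges are ours, at B3LYP-D3(BJ)/def2-SVP on the set's geometries.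

How high is the climb? The calculation gives a barrier of 93.2 kcal/mol in electronic energy at B3LYP-D3/TZVP in the gas phase (above the reactant as the data set optimised it on its own). How do the two sides compare? The calculation gives a 32.5 kcal/mol reaction energy in electronic energy at B3LYP-D3/TZVP in the gas phase (between the molecules of the two sides, each as the data set optimised it on its own). And the way back? For that the calculation gives a 60.7 kcal/mol reverse barrier in electronic energy at B3LYP-D3/TZVP in the gas phase (above the separate products, each as the data set optimised it on its own).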